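For the reaction `O[CH:2]=[O:4].C=C[CH:9]([NH2:7])[CH3:6]>>[H]/[N:7]=[CH:9]/C=C.O[CH:2]([OH:4])[CH3:6]`, how high is the barrier, and where between reactants and products does the saddle point stand? Give the answer in the following convention. The RGD1 data set reports no path followed from this saddle point at a DFT level; it assigned the saddle point to this reaction with a trained classifier. The saddle point and the energies are the set's: electronic energies at B3LYP-D3/TZVP in the gas phase, each side as the set optimised it, each molecule on its own. Ours, at B3LYP-D3(BJ)/def2-SVP on the set's geometries, are the bond orders (Wiberg, IAO basis) and the IAO charges.

Read the structures. In the reactants, C9 of the amine `C=C[CH:9]([CH3:6])[NH2:7]` carries the methyl carbon C6, the vinyl group and N7, and N7 holds H7. The acid `[O:4]=[CH:2]O` has C2 doubly bonded to O4. In the products, C6 sits on C2 and the former H7 sits on O4, which gives the diol `[CH3:6][CH:2](O)[OH:4]`, while the imine `[H]/[N:7]=[CH:9]/C=C` remains. Two bonds form, C2-C6 and O4-H7. Two bonds break, C6-C9 and H7-N7. C9-N7 rises to a double bond and C2-O4 drops to a single bond. The six reacting atoms close a ring of six atoms at the transition state.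

How far has each carbon-carbon bond come at the saddle point? In the computed bond orders, C6-C9 has made 77% of its change in bond order at the transition state, and C2-C6 has made 48% of its change in bond order. And the two bonds to H7? Here H7-N7 has made 25% of its change in bond order, and O4-H7 has made 22% of its change in bond order. How evenly do the four change? The bond orders yield a synchronicity of 0.70 at the transition state.

Where does that place the saddle point? Over all four, the four forming and breaking bonds have made 43% of their change in bond order on average at the transition state, and the saddle point is central.

How high is the climb? The calculation gives a 63.3 kcal/mol barrier above the separate reactants. The balance of the two sides is a reaction energy of 14.0 kcal/mol. The back reaction has a reverse barrier of 49.4 kcal/mol above the separate products.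

Answer: a barrier of 63.3 kcal/mol above the separate reactants at B3LYP-D3/TZVP; a central transition state. A second calculation, at the more reliable ωB97M-V/def2-TZVP//B3LYP-D3(BJ)/def2-SVP and with each molecule at its lowest located minimum, gives this step a forward barrier of 78.0 kcal/mol.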